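`[CH:6]#[N+:8][S-:1].C[C:7](C)=[CH:2]c1cccnc1`

Which groups sit on the reacting atoms, before anything is computed? The nitrile sulfide `[CH:6]#[N+:8][S-:1]` is the same in all four members: C6 carries a hydrogen, N8 stands in the middle, and S1 is the far end. The alkene partner has two methyl groups on C7 and a hydrogen on C2, and C2 also bears the one group that changes. A single member shows the whole event: `[CH:6]#[N+:8][S-:1].C[C:7](C)=[CH:2]c1cccnc1>>C[C:7]1(C)[CH:6]=[N:8][S:1][C@@H:2]1c1cccnc1`. Two bonds form in every member, C6-C7 and S1-C2, while C7-C2 drops to a single bond and C6-N8 drops from a triple to a double bond. The product as drawn, `CC1(C)C=NS[C@@H]1c1cccnc1`, has a five-membered ring.

What, then, differs? Only the group attached to C2. Three members put a ring carbon on C2. In the 3-pyridyl member, `C[C:7](C)=[CH:2]c1cccnc1`, the ring nitrogen stands meta to that carbon. In the 4-pyridyl member, `C[C:7](C)=[CH:2]c1ccncc1`, it stands para. The oxazol-2-yl member, `C[C:7](C)=[CH:2]c1ncco1`, has its attached carbon between the ring nitrogen and the ring oxygen. The dimethylcarbamoyl member, `C[C:7](C)=[CH:2]C(=O)N(C)C`, stands apart as drawn: C2 carries a carbonyl carbon, and that carbon also bears a dimethylamino nitrogen.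

What could one have said from these drawings alone? The forecaster reasoned that the barrier would depend mainly on how well the group on C2 lowered the alkene's empty orbital and eased the partial charge at C2. The forecaster expected that the 4-pyridyl member would have the lowest barrier because its para nitrogen would pull directly on C2 through conjugation. The oxazol-2-yl member should come next as a small conjugating acceptor. The 3-pyridyl member would be third because its meta nitrogen would withdraw only inductively. The forecaster argued that the dimethylcarbamoyl member would have the highest barrier because its amide nitrogen would feed the carbonyl and weaken its pull.

An ordering like that needs four heights, and heights need a stated convention. The level is ωB97M-V/def2-TZVP//B3LYP-D3(BJ)/def2-SVP in the gas phase and the energies are given in electronic energy, unless something else is named; a barrier is counted from the separated molecules. On the heights themselves, the blind forecast that the barriers would rise in the order the 4-pyridyl member, the oxazol-2-yl member, the 3-pyridyl member and the dimethylcarbamoyl member does not hold: in rising order of the barrier in electronic energy above the separated molecules at ωB97M-V/def2-TZVP//B3LYP-D3(BJ)/def2-SVP in the gas phase: the dimethylcarbamoyl member, 10.2 kcal/mol; the oxazol-2-yl member, 11.4 kcal/mol, and the 3-pyridyl member, 12.0 kcal/mol, and the 4-pyridyl member, 12.0 kcal/mol, about the same.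

How wide is that spread, and does it hang on the method? The series covers a range of 1.8 kcal/mol between the lowest and the highest value of the barrier in electronic energy above the separated molecules at ωB97M-V/def2-TZVP//B3LYP-D3(BJ)/def2-SVP in the gas phase in the series. A second reckoning gives a range of 1.7 kcal/mol between the lowest and the highest value of the barrier in electronic energy above the separated molecules at B3LYP-D3(BJ)/def2-SVP in the gas phase in the series.

Is there another quantity that changes from member to member? The reaction energy is the first to inspect, one number for each member. In rising order of the reaction energy in electronic energy between the separate, relaxed molecules of the two sides at ωB97M-V/def2-TZVP//B3LYP-D3(BJ)/def2-SVP in the gas phase: the 3-pyridyl member, -51.4 kcal/mol, and the 4-pyridyl member, -50.9 kcal/mol, about the same; the dimethylcarbamoyl member, -49.3 kcal/mol; the oxazol-2-yl member, -48.2 kcal/mol.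

Next, how far along the path does each saddle point lie? That question needs a definition of bond change. The bond orders are of Wiberg's kind, in the IAO basis, at B3LYP-D3(BJ)/def2-SVP. The transition state is early in all four members. Does that one word hide differences between the members? Averaging over the two forming bonds is the plainest check. On average the two forming bonds stand at 28% of their change in bond order at the transition state of the dimethylcarbamoyl member, and on average the two forming bonds stand at 27% of their change in bond order at the transition state of the oxazol-2-yl member. On average the two forming bonds stand at 26% of their change in bond order at the transition state of the 3-pyridyl member, and on average the two forming bonds stand at 26% of their change in bond order at the transition state of the 4-pyridyl member.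

An average can conceal two unlike bonds, so each needs its own figure. Taken apart, C6-C7 has made 33% of its change in bond order at the transition state of the dimethylcarbamoyl member, and S1-C2 has made 23% of its change in bond order. C6-C7 has made 33% of its change in bond order at the transition state of the oxazol-2-yl member, while S1-C2 has made 21% of its change in bond order.

Percentages of bond order are one measure, and a distance is another. How long is S1-C2 at the saddle point? The optimised structures have S1-C2 measuring 2.90 Å at the transition state of the dimethylcarbamoyl member and S1-C2 measuring 2.97 Å at the transition state of the oxazol-2-yl member. Alongside stand S1-C2 measuring 2.95 Å at the transition state of the 3-pyridyl member and S1-C2 measuring 2.93 Å at the transition state of the 4-pyridyl member.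

Finally, how evenly do the two forming bonds change across the series? The calculation assigns a synchronicity of 0.82 at the transition state of the dimethylcarbamoyl member and a synchronicity of 0.77 at the transition state of the oxazol-2-yl member. Beside them stand a synchronicity of 0.82 at the transition state of the 3-pyridyl member and a synchronicity of 0.83 at the transition state of the 4-pyridyl member.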